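In `[CH2:9]=[C:2](C)[C:3](=[CH2:7])Cl` a chain of four carbons ends in two methylene ends, C7 and C9. C7 is bonded to C3, which carries the chlorine atom, and C9 is bonded to C2, which carries the methyl group. In `[O:5]=[CH:8]CC(F)F` the carbonyl carbon C8 carries one hydrogen and a methylene unit that leads on to a difluoromethyl group, and O5 is the carbonyl oxygen. The step as drawn is `C[C:2](=[CH2:9])[C:3](Cl)=[CH2:7].FC(F)C[CH:8]=[O:5]>>C[C:2]1=[C:3](Cl)[CH2:7][C@@H:8](CC(F)F)[O:5][CH2:9]1`. The step drawn here, read from left to right, is a hetero-Diels-Alder reaction of a diene with a heterodienophile. Two bonds form, C7-C8 and C9-O5, and the product holds a six-membered ring of C2, C3, C7, C8, O5 and C9. In that ring C3-C2 rises to a double bond. C7-C3 drops to a single bond, C2-C9 drops to a single bond, and C8-O5 drops to a single bond. The chlorine atom stays on C3 and the methyl group stays on C2.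

How high is the saddle point between these two ends? And what number does that height take once the energy is no longer the bare electronic energy? Unless something else is named, an energy here is an electronic energy at ωB97M-V/def2-TZVP on geometries from B3LYP-D3(BJ)/def2-SVP in the gas phase and a barrier is counted from the separated molecules. The calculation assigns the exo transition state, in which the reacting atoms form a ring of six atoms, a barrier of 23.2 kcal/mol in electronic energy above the separated molecules at ωB97M-V/def2-TZVP//B3LYP-D3(BJ)/def2-SVP in the gas phase. Every number that comes next belongs to this same saddle point. Zero-point energy is the next term, and with it the saddle point has a barrier of 25.3 kcal/mol in electronic energy with zero-point energy above the separated molecules at ωB97M-V/def2-TZVP//B3LYP-D3(BJ)/def2-SVP in the gas phase. Enthalpy comes next, with a barrier of 24.5 kcal/mol in enthalpy above the separated molecules at ωB97M-V/def2-TZVP//B3LYP-D3(BJ)/def2-SVP in the gas phase. The harmonic free energy gives a barrier of 39.0 kcal/mol in free energy (harmonic, 1 atm) above the separated molecules at ωB97M-V/def2-TZVP//B3LYP-D3(BJ)/def2-SVP in the gas phase. Going from electronic energy to free energy (harmonic, 1 atm) at B3LYP-D3(BJ)/def2-SVP in the gas phase raises the barrier, counted from the separated molecules, by 15.8 kcal/mol.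

The treatment of low modes after Grimme places the entropy of each vibration between that of a harmonic oscillator and that of a free rotor, the closer to the rotor the softer the vibration, while zero-point energy and enthalpy stay harmonic. With that treatment the saddle point carries a barrier of 39.3 kcal/mol in free energy (low modes after Grimme, 1 atm) above the separated molecules at ωB97M-V/def2-TZVP//B3LYP-D3(BJ)/def2-SVP in the gas phase. The standard state is the remaining choice. On the harmonic treatment, the change of standard state gives a barrier of 37.1 kcal/mol in free energy (harmonic, 1 M) above the separated molecules at ωB97M-V/def2-TZVP//B3LYP-D3(BJ)/def2-SVP in the gas phase. With the low modes after Grimme, the same change gives a barrier of 37.4 kcal/mol in free energy (low modes after Grimme, 1 M) above the separated molecules at ωB97M-V/def2-TZVP//B3LYP-D3(BJ)/def2-SVP in the gas phase.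

Where does the step lead? The step has a -28.3 kcal/mol reaction energy in electronic energy between the minima at the two ends of the path at ωB97M-V/def2-TZVP//B3LYP-D3(BJ)/def2-SVP in the gas phase. The same minima show a -26.8 kcal/mol reaction energy in electronic energy between the minima at the two ends of the path at B3LYP-D3(BJ)/def2-SVP in the gas phase.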